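At the reactant end of the path there are two separate neutral molecules, the amine `CC[N:4]1CCCC1` and the halide `C=C[CH2:2][F:3]`. In the amine, N4 belongs to a saturated five-membered ring of four carbons and one nitrogen. It also bears an ethyl group, which gives it three single bonds to carbon. In the halide, a chain of three carbons has a carbon-carbon double bond at one end and C2 at the other. C2 is a methylene carbon, and it bears F3. The reaction as drawn is `CC[N:4]1CCCC1.C=C[CH2:2][F:3]>>C=C[CH2:2][N+:4]1(CC)CCCC1.[F-:3]`. As drawn, from left to right, this step is a Menshutkin reaction (an amine with an alkyl halide). On the right-hand side, N4 has four bonds to carbon and a formal positive charge, while F3 stands alone with a formal negative charge. Comparing the two sides, two bonds differ: N4-C2 forms and C2-F3 breaks. The ring, the ethyl group and the carbon-carbon double bond are drawn the same on both sides. Along the path the bonds change in one stage.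

For the path that links these two sides, energies are given in electronic energy at B3LYP-D3(BJ)/ma-def2-SVP (with p functions on hydrogen) in a conductor-like polarizable continuum model of acetonitrile, unless something else is named, and a barrier is counted from the complex of the two partners; the geometries were optimised in that medium too. The bond orders are of Wiberg's kind, in the IAO basis. The three atoms to look at are N4, C2 and F3, and C2 is the atom shared by both changing bonds. At 2% of the stretch of the path in which the bonds change the electronic energy at B3LYP-D3(BJ)/ma-def2-SVP (with p functions on hydrogen) in a conductor-like polarizable continuum model of acetonitrile is 5.7 kcal/mol above the complex of the two partners, with N4-C2 at 2.57 Å (bond order 0.05), C2-F3 at 1.48 Å (0.75).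

Where does the transition state lie? The transition state lies at 46% of the stretch of the path in which the bonds change. How far have the bond changes come there? Judged by how far the bond changes have come, the transition state is central. Which lengths and bond orders do N4-C2 and C2-F3 have at that point? At 46% of the stretch of the path in which the bonds change the electronic energy at B3LYP-D3(BJ)/ma-def2-SVP (with p functions on hydrogen) in a conductor-like polarizable continuum model of acetonitrile is 17.0 kcal/mol above the complex of the two partners, with N4-C2 at 2.19 Å (bond order 0.34), C2-F3 at 1.93 Å (0.35). How high is the barrier of the step? The calculation finds a barrier in electronic energy above the complex of the two partners at B3LYP-D3(BJ)/ma-def2-SVP (with p functions on hydrogen) in a conductor-like polarizable continuum model of acetonitrile that comes to 17.0 kcal/mol. Beside it stands a barrier in electronic energy above the complex of the two partners at ωB97M-V/def2-TZVP//B3LYP-D3(BJ)/ma-def2-SVP (with p functions on hydrogen) in a conductor-like polarizable continuum model of acetonitrile that comes to 24.8 kcal/mol.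

Now the bonds to look at are N4-C2 and C2-F3. At 74% of the stretch of the path in which the bonds change the electronic energy at B3LYP-D3(BJ)/ma-def2-SVP (with p functions on hydrogen) in a conductor-like polarizable continuum model of acetonitrile is 11.3 kcal/mol above the complex of the two partners, with N4-C2 at 1.91 Å (bond order 0.63), C2-F3 at 2.21 Å (0.12). The point at 74% of that stretch is not the path's end: its energy stands 22.4 kcal/mol above the minimum at the product end of the path. The calculation gives a -11.1 kcal/mol reaction energy in electronic energy between the minima at the two ends of the path at B3LYP-D3(BJ)/ma-def2-SVP (with p functions on hydrogen) in a conductor-like polarizable continuum model of acetonitrile.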